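Question: which bonds between the labelled atoms have to be made and broken in `N#CC[N:7]=[N+:2]=[N-:5].O=[N+]([O-])[CH:4]=[CH2:9]>>N#CC[N:7]1[N:2]=[N:5][CH2:9][C@H:4]1[N+](=O)[O-]`, and what are the molecules on each side?

As drawn, from left to right, this step is a 1,3-dipolar cycloaddition of an azide to an alkene.

Answer: two bonds form, N7-C4 and N5-C9, and no drawn bond breaks outright. N7-N2 drops to a single bond. C4-C9 drops to a single bond. The new bond N7-C4 joins the substituted end of the azide to the carbon that bears the nitro group, and the new bond N5-C9 joins the terminal nitrogen of the azide to the methylene end of the alkene.

On the left stands an organic azide, a chain of N7, N2 and N5 in which N2 carries a formal positive charge and N5 a formal negative charge; N7 bears a methylene group, and that methylene group bears a cyano group. Beside it stands nitroethene, in which C4 carries the nitro group and one hydrogen, and C9 is the terminal carbon of the double bond.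

On the right stands a triazoline, a five-membered ring of N7, N2, N5, C9 and C4, in which N2 and N5 are formally neutral. C4 is a stereocentre in the product, drawn with one configuration.

One set of geometries, optimised at B3LYP-D3(BJ)/def2-SVP, serves both levels; by reaction energy is meant the difference between the separate, relaxed molecules of the two sides; the energies are electronic, in the gas phase.

This step's reaction energy is -25.8 kcal/mol at B3LYP/def2-SVP and -31.8 kcal/mol at B3LYP-D3(BJ)/def2-SVP: the reaction energy shifts by -6.0 kcal/mol.

Over 636 counted steps of this class, the median shift is -7.5 kcal/mol and eight of ten fall between -9.2 kcal/mol and -6.0 kcal/mol; this step, one of those counted, lies at the upper end of that span.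

For a further step in this class, take 7.5 kcal/mol off its reaction energy at B3LYP/def2-SVP to estimate the one at B3LYP-D3(BJ)/def2-SVP, allowing 1.7 kcal/mol, as far as that span reaches from the median; the margin is on the shift between the two levels alone, not on how accurate either level is.

On this step: -25.8 kcal/mol less 7.5 kcal/mol gives -33.3 kcal/mol; the calculation at B3LYP-D3(BJ)/def2-SVP has -31.8 kcal/mol; the difference, 1.5 kcal/mol, is inside the margin.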